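Two bonds have to be made in `C/[C:5](c1ccc(Br)cc1)=[S+:3]\[O-:4].FC(F)(F)[C:1]#[CH:2]>>C[C@:5]1(c2ccc(Br)cc2)[S:3][O:4][C:1](C(F)(F)F)=[CH:2]1`: C5-C2 forms and O4-C1 forms. In the same step C5-S3 drops to a single bond and C2-C1 drops to a double bond, and nothing drawn in the reactants comes apart outright. The first reactant, `C/[C:5](c1ccc(Br)cc1)=[S+:3]\[O-:4]`, is a neutral molecule drawn with formal charges: C5 is doubly bonded to S3, S3 carries the positive charge, and O4, singly bonded to S3, carries the negative charge. C5 bears two groups, a methyl group and a phenyl ring with bromine para to C5. As drawn, the methyl group stands cis to O4 across the carbon-sulfur double bond, and the bromophenyl ring stands trans to it. The second reactant, `FC(F)(F)[C:1]#[CH:2]`, is a terminal alkyne whose two ends differ: C1 carries a trifluoromethyl group and C2 carries a hydrogen. The chain of C5, S3 and O4 meets the alkyne with each of its ends: oxygen goes to the carbon with the trifluoromethyl group, and C5 goes to the carbon with the hydrogen. The product, `C[C@:5]1(c2ccc(Br)cc2)[S:3][O:4][C:1](C(F)(F)F)=[CH:2]1`, is a ring of five atoms, running C5, S3, O4, C1, C2 and back to C5, with sulfur and oxygen adjacent and neither carrying a formal charge. C5 is now a saturated ring carbon with four different neighbours: S3, C2, and the methyl group and bromophenyl ring that it has kept. The product is drawn with one configuration at that centre. C1 holds the trifluoromethyl group and is bonded to O4, and C2 keeps its hydrogen. The ring's one carbon-carbon double bond lies between these two atoms.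

43 reactions that we have computed ourselves make up a card of this reaction's class: each, as drawn, a 1,3-dipolar cycloaddition of a sulfine (a thiocarbonyl oxide) to an alkyne, each with a path that joins its two ends; all of them are computed here along the path that bonds the substituted carbon of the alkyne to the oxygen end of the dipole, and vary in the group trans to the oxygen on the thiocarbonyl S-oxide's methyl-bearing carbon and in the group on the triple bond; this reaction, of which the same holds, is not among them. At ωB97M-V/def2-TZVP//B3LYP-D3(BJ)/def2-SVP in the gas phase, all energies are electronic; a barrier counts from the separated molecules. The card's barriers have a median of 21.2 kcal/mol, which is the card's estimate for this reaction; eight of ten lie between 18.5 kcal/mol and 23.8 kcal/mol. How far such an estimate carries, the members show: left out in turn and given the median of the others, they are missed by 1.7 kcal/mol on the mean; for 60% of them the estimate lies within two kcal/mol. This reaction's barrier from the calculation itself is 19.3 kcal/mol. That lies inside the span of the card's middle eight tenths. The estimate is 1.9 kcal/mol too high; this miss is about as large as the card's mean error, 1.7 kcal/mol. At the saddle point, C5-C2: between 2.06 Å and 2.26 Å in eight of ten of the card's reactions, 2.12 Å in their median, which is the estimate, 2.25 Å in the calculation, 0.13 Å apart; O4-C1: between 2.08 Å and 2.44 Å in eight of ten of the card's reactions, 2.28 Å in their median, which is the estimate, 2.08 Å in the calculation, 0.20 Å apart. The estimate has the two forming bonds the wrong way round: it makes O4-C1 the longer, the calculation C5-C2. Judged by how far the bond changes have come, the transition state is early.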